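Exam question: of the two orientations in which `C#CC(F)(F)F` can add to `O=C=C(F)F`, which has the lower barrier?

Start with the drawn structures. In `O=[C:8]=[C:9](F)F` the carbonyl carbon C8 is bonded to oxygen and to C9, and C9 bears two fluorines. In `FC(F)(F)[C:6]#[CH:3]` the triple bond joins C6, which bears the trifluoromethyl group, to C3, which bears hydrogen. Two bonds form in each orientation, and each product as drawn holds a four-membered ring.

The fork is this. The unsubstituted carbon to carbonyl carbon path is `O=[C:8]=[C:9](F)F.FC(F)(F)[C:6]#[CH:3]>>O=[C:8]1[C:9](F)(F)[C:6](C(F)(F)F)=[CH:3]1`. Here C9-C6 and C8-C3 form. Its product, `O=[C:8]1[CH:3]=[C:6](C(F)(F)F)[C:9]1(F)F`, has the trifluoromethyl group on the ring carbon next to C9, and the hydrogen-bearing C3 next to C8. The substituted carbon to carbonyl carbon path is `O=[C:8]=[C:9](F)F.FC(F)(F)[C:6]#[CH:3]>>O=[C:8]1[C:9](F)(F)[CH:3]=[C:6]1C(F)(F)F`. Here C9-C3 and C8-C6 form. Its product, `O=[C:8]1[C:6](C(F)(F)F)=[CH:3][C:9]1(F)F`, has the trifluoromethyl group on the ring carbon next to C8, and the hydrogen-bearing C3 next to C9. On either path C9-C8 drops to a single bond and C3-C6 drops to a double bond. The oxygen stays on C8 and the two fluorines stay on C9.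

The forecaster reasoned that the two fluorines on C9 would make C8 a strong electrophilic site, and that the bond to C8 would be decisive. The forecaster reasoned that the alkyne carbon left without a bond to C8 would carry developing positive character. The forecaster argued that such character on C6 would be poorly tolerated beside the trifluoromethyl group. The forecaster judged that C3 would bear it better. The forecaster reasoned that C8 should then bond to C6 and C9 to C3. It thought that this orientation would also keep the trifluoromethyl group away from the fluorines on C9. The forecaster expected that the substituted carbon to carbonyl carbon path would have the lower barrier.

Energies are given in electronic energy at ωB97M-V/def2-TZVP//B3LYP-D3(BJ)/def2-SVP in the gas phase, unless something else is named, and a barrier is counted from the separated molecules. The blind forecast that the substituted carbon to carbonyl carbon path would have the lower barrier does not hold: the barrier in electronic energy above the separated molecules at ωB97M-V/def2-TZVP//B3LYP-D3(BJ)/def2-SVP in the gas phase on the substituted carbon to carbonyl carbon path, 13.0 kcal/mol, and that on the unsubstituted carbon to carbonyl carbon path, 13.8 kcal/mol, are about the same.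

The next question concerns the transition states themselves. By bond order is meant the Wiberg bond order in the IAO basis, at B3LYP-D3(BJ)/def2-SVP. Take the two new bonds of the unsubstituted carbon to carbonyl carbon path. C8-C3 stands at 35% of its change in bond order at the transition state of the unsubstituted carbon to carbonyl carbon path, and C9-C6 stands at 11% of its change in bond order. At the transition state of the unsubstituted carbon to carbonyl carbon path, C9-C6 is less advanced than C8-C3.

Now take the other pair of new bonds. C8-C6 stands at 33% of its change in bond order at the transition state of the substituted carbon to carbonyl carbon path, and C9-C3 stands at 12% of its change in bond order. C8-C6 is further along than C9-C3 at the transition state of the substituted carbon to carbonyl carbon path.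

Where on the way from reactants to products do these two structures stand? The transition state is early in both paths. Set side by side, the two paths are about the same in the mean share of their change in bond order that the two forming bonds have made and the synchronicity, all at the transition state.

How far apart are the two barriers? The barrier in electronic energy above the separated molecules at ωB97M-V/def2-TZVP//B3LYP-D3(BJ)/def2-SVP in the gas phase of the unsubstituted carbon to carbonyl carbon path and that of the substituted carbon to carbonyl carbon path lie 0.8 kcal/mol apart, which counts as about the same. The substituted carbon to carbonyl carbon path and the unsubstituted carbon to carbonyl carbon path lie too close to name a winner.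

Two comparisons remain, and the two ring products come next. For these, the reaction energy in electronic energy between the separate, relaxed molecules of the two sides at ωB97M-V/def2-TZVP//B3LYP-D3(BJ)/def2-SVP in the gas phase on the substituted carbon to carbonyl carbon path, -73.3 kcal/mol, and that on the unsubstituted carbon to carbonyl carbon path, -73.0 kcal/mol, are about the same. One further pair of barrier values belongs beside the ones already given. The barrier in electronic energy above the separated molecules at B3LYP-D3(BJ)/def2-SVP in the gas phase on the substituted carbon to carbonyl carbon path, 7.5 kcal/mol, and that on the unsubstituted carbon to carbonyl carbon path, 8.3 kcal/mol, are about the same.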